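`[RhH:1]<-1(<-[C-]#[O+])(<-[CH2:3]=[CH:4]1[C@@H](O)[C@H]1C(=C(CO1)/C=C/CCC)C(=O)O)(<-[C-]#[O+])<-[P](C)(C)C`

Next to the metal sit the hydrogen H1 and the alkene C3-C4, a terminal vinyl group at the end of our side chain. C4 carries a carbinol carbon with its hydroxyl, and that carbon leads into a five-membered ring with one oxygen. Around that ring hang a carboxylic acid and a pentenyl chain with its own alkene, and neither of them touches Rh1. Here is the whole step, start and end: `[RhH:1]<-1(<-[C-]#[O+])(<-[CH2:3]=[CH:4]1[C@@H](O)[C@H]1C(=C(CO1)/C=C/CCC)C(=O)O)(<-[C-]#[O+])<-[P](C)(C)C>>[Rh:1]([C@H:4]([C@@H](O)[C@@H]1OCC(/C=C/CCC)=C1C(=O)O)[CH3:3])(<-[C-]#[O+])(<-[C-]#[O+])<-[P](C)(C)C`. What happens here is an insertion of an alkene into a rhodium-hydrogen bond that gives the branched alkyl. In the starting complex Rh1 carries trimethylphosphine and two carbon monoxide ligands. Those three groups stay on the metal through to the end drawing, and the ring rides along with its side groups untouched. Energies and geometries were taken from a neural network potential named OrbMol v2. In the drawing C3-H1 forms while Rh1-H1 and Rh1-C3 break. In the end drawing C3 is a methyl group on C4, and C4 carries Rh1 directly, with the carbinol carbon still beside it.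

The drawing leaves several things open. How does the alkene sit against the bond from Rh1 to H1 at the start? How far has H1 travelled from Rh1 toward C3 at the top of the climb? What happens to C3-C4 along the way? How many arrangements of the ligands went into the calculation? What does the step cost, and where does it end up?

The alkene starts turned across the bond from Rh1 to H1 and must line up on the way. Take H1 first. Rh1-H1 goes from 1.57 Å in the reactant form to 1.62 Å in the transition state. At the saddle point C3-H1 is 1.61 Å, in the product form 1.09 Å. Now the metal and its two carbons. Rh1-C3 is 2.25 Å at the saddle point, and at the saddle point Rh1-C4 comes to 2.15 Å. The angle C4-Rh1-H1 is 78° in the transition state, and at the transition state the angle Rh1-H1-C3 comes to 88°. Last comes the alkene itself. C4-C3 is 1.39 Å in the reactant form, 1.43 Å at the transition state and 1.53 Å in the product form.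

Now the energies. OrbMol v2 aims to copy ωB97M-V/def2-TZVPD; a small network taught at that level on like steps corrected its electronic energies. One arrangement of the ligands was computed. Gas-phase electronic energy is meant, counted from the starting minimum. The step faces a 15.8 kcal/mol barrier. One initial conformer underlies the barrier. The step ends 5.8 kcal/mol below its start. That leaves the product form facing 21.6 kcal/mol for the reverse step. Electronic energies hold no zero-point energy, while a hydrogen moves in this step.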